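Groups on the reacting atoms come straight off the drawing: `C[C:3]#[N+:1][S-:4].CN(c1ccccc1)[C:9]#[N:7]>>CN(c1ccccc1)[c:9]1[s:4][n:1][c:3](C)[n:7]1`. Two molecules go in, `C[C:3]#[N+:1][S-:4]` and `CN([C:9]#[N:7])c1ccccc1`, and one comes out, `C[c:3]1[n:1][s:4][c:9](N(C)c2ccccc2)[n:7]1`. In the first molecule, C3 carries a methyl group and has a triple bond to N1. N1 carries the formal plus charge and is bonded to S4, which carries the formal minus charge and no further group. So the reacting chain runs C3, N1, S4, and its sole substituent is the methyl group at the carbon end. In the second molecule, C9 and N7 are joined by a triple bond. N7 is a bare terminal nitrogen with no substituent. C9 is bonded to a nitrogen that bears a methyl group and a phenyl ring, so those two groups stand one atom away from C9 and neither touches it directly.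

The step drawn here, read from left to right, is a 1,3-dipolar cycloaddition of a nitrile sulfide to a nitrile.

Now the bonds, atom by atom. The three-atom chain has two ends, C3 and S4, and the nitrile has two ends, C9 and N7. As drawn, the pairing is C3 with N7 and S4 with C9. So two bonds form, C3-N7 and S4-C9, and no bond breaks. C3-N1 and N7-C9 stay in place as links between their atoms: both are drawn triple in the reactants, and both are bonds of the new ring in the product. The nitrogen-sulfur bond of the first molecule also carries over into that ring.

The product has one five-membered ring, made of one sulfur, two nitrogens and two carbons, and the phenyl ring stays outside it. Going round, the ring atoms run S4, N1, C3, N7, C9 and back to S4. C3 keeps its methyl group and now sits between N1 and N7. C9 keeps its nitrogen with the methyl group and phenyl ring and now sits between N7 and S4. N7 now joins the two carbons, C3 and C9. The formal charges of the first molecule are gone: the product is drawn neutral throughout.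

Counted from the complex of the two partners, the energies are electronic, at B3LYP-D3(BJ)/def2-SVP in the gas phase; how far a bond has come is measured by the share made of its change in Wiberg bond order from end to end of the path. The barrier comes to 14.9 kcal/mol, the reaction energy to -44.4 kcal/mol. The saddle point in numbers: C3-N7 2.07 Å (bond order 0.28) and S4-C9 2.76 Å (bond order 0.22). 21%: so far, on the mean, the two forming bonds have come at the saddle point; over 55 steps of the class, computed alike, the median is 20%, and the middle eight tenths run from 17% to 22%: this step lies at the upper edge of that span, within a point of its end. Halved at the median of their reaction energies, -51.7 kcal/mol, these steps show a median of 18% at the saddle points of the more downhill half and of 21% in the other half: in this class the bonds have come less far at the saddle points of the more downhill steps; this step is of the less downhill half. Three classes computed alike, in the order of their median reaction energies, each with that median and with the median of how far the bonds have come at its saddle points: this step's class, 55 steps: -51.7 kcal/mol, 20%; a 6 pi electrocyclic ring closure, 176 steps: -22.7 kcal/mol, 40%; a 1,2-shift of silicon from carbon to oxygen in an acylsilane, 50 steps: +32.5 kcal/mol, 56%. On a next step of this step's class allow for 3 points to either side of the class's median: eight of ten or more of its steps lie within that; less far the more downhill that next step is.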